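Student: Which bonds have to be made and broken in `COC(OC)[C:5]1=[C:3](C)[CH2:1][N:8]=[N:9][CH2:6]1>>COC(OC)[C:5]([C:3](C)=[CH2:1])=[CH2:6].[N:8]#[N:9]`?

Tutor: Two bonds have to break, C1-N8 and C6-N9, and each joins a ring carbon to a ring nitrogen. As drawn, from left to right, this step is a retro-Diels-Alder loss of dinitrogen from a 3,6-dihydropyridazine to a diene. On the left stands a single molecule, `COC(OC)[C:5]1=[C:3](C)[CH2:1][N:8]=[N:9][CH2:6]1`, a six-membered ring of four carbons and two nitrogens. Its ring atoms run C1, C3, C5, C6, N9, N8, with one double bond between C3 and C5 and another between N8 and N9. On the right stand two molecules, the open-chain diene `[CH2:1]=[C:3](C)[C:5](=[CH2:6])C(OC)OC` and dinitrogen `[N:8]#[N:9]`. C1-C3 rises to a double bond, and C5-C6 rises to a double bond. C3-C5 drops to a single bond. N9-N8 rises to a triple bond, the bond of dinitrogen. C1 and C6 are methylene carbons, with two hydrogens on each, and they are the two ends of the diene. C3 carries a methyl group. C5 carries a carbon with two methoxy groups and one hydrogen. N8 and N9 carry no hydrogen and no other group.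

Only the level of the energy changes: the geometries are those of B3LYP-D3(BJ)/def2-SVP; each reaction energy is taken between the separate, relaxed molecules of the two sides; the energies are electronic, in the gas phase. This step's reaction energy is -31.6 kcal/mol at B3LYP/def2-SVP and -27.9 kcal/mol at B3LYP-D3(BJ)/def2-SVP: the reaction energy shifts by +3.7 kcal/mol. For this class (345 counted steps), the median shift is +3.9 kcal/mol, with eight of ten between +3.3 kcal/mol and +5.6 kcal/mol; among those counted, this step lies inside that span. On a further step of the class, add 3.9 kcal/mol to its reaction energy at B3LYP/def2-SVP to estimate the one at B3LYP-D3(BJ)/def2-SVP; the margin is 1.7 kcal/mol, as far as that span reaches from the median; the margin tells how well the one level can stand in for the other in this class, not how accurate either is. This step by the rule: -31.6 kcal/mol plus 3.9 kcal/mol comes to -27.7 kcal/mol, against -27.9 kcal/mol at B3LYP-D3(BJ)/def2-SVP, a gap of 0.2 kcal/mol, inside the margin. With the geometries unchanged, a better level, ωB97M-V/def2-TZVP, gives this step a reaction energy of -33.3 kcal/mol.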